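Which groups sit on the reacting atoms? Read from left to right, the step is `C[C:3](=O)[O:4]/[C:1](C)=[CH:9]\[C:6](C)=[N:2]\c1ccncc1>>C[C:3](=O)[N:2](c1ccncc1)/[C:6](C)=[CH:9]\[C:1](C)=[O:4]`. On the left, C3 is the carbonyl carbon of an acetyl group and is bonded to O4. O4 stands on C1, which bears a methyl group and a double bond to C9. C9 is bonded to C6, which bears a methyl group and a double bond to N2, and N2 carries the pyridine ring. On the right, C3 stands on N2, and O4 is the ketone oxygen on C1.

Which bonds change? N2-C3 forms and O4-C3 breaks. C6-C9 rises to a double bond and C1-O4 rises to a double bond, while N2-C6 and C9-C1 each drop to a single bond. As drawn, from left to right, this step is a 1,5-shift of an acyl group from oxygen to nitrogen.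

How high should the barrier be? The forecaster reasoned that the chain would hold the nitrogen lone pair toward C3 at low cost. It expected the pyridine ring to weaken N2 as a nucleophile. It judged O4 a poor leaving group, and it reasoned that nothing around the molecule would stabilise the polar saddle point. The forecaster concluded that these costs would outweigh the help from the chain.

Which way should the energy go? The forecaster argued that trading an ester carbon-oxygen bond for an amide nitrogen-carbon bond would pay, and it reasoned that turning the enol ester into a conjugated ketone would pay too. It expected some conjugation to be lost at the twisted pyridine ring, but it judged the step to be clearly downhill overall.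

What height does the saddle point have? Energies are given in electronic energy at ωB97M-V/def2-TZVP//B3LYP-D3(BJ)/def2-SVP in the gas phase, unless something else is named, and a barrier is counted from the reactant at its lowest located minimum. The calculation gives a 10.4 kcal/mol barrier in electronic energy above the reactant at its lowest located minimum at ωB97M-V/def2-TZVP//B3LYP-D3(BJ)/def2-SVP in the gas phase. Concerning the height of the climb, the blind forecast of 27.0 kcal/mol for the barrier in electronic energy above the reactant at its lowest located minimum at ωB97M-V/def2-TZVP//B3LYP-D3(BJ)/def2-SVP in the gas phase came out 16.6 kcal/mol too high.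

What happens to that number with the kind of energy? With zero-point energy included, the step has a 10.3 kcal/mol barrier in electronic energy with zero-point energy above the reactant at its lowest located minimum at ωB97M-V/def2-TZVP//B3LYP-D3(BJ)/def2-SVP in the gas phase. Enthalpy brings a 9.5 kcal/mol barrier in enthalpy above the reactant at its lowest located minimum at ωB97M-V/def2-TZVP//B3LYP-D3(BJ)/def2-SVP in the gas phase. Free energy brings a 12.5 kcal/mol barrier in free energy (harmonic, 1 atm) above the reactant at its lowest located minimum at ωB97M-V/def2-TZVP//B3LYP-D3(BJ)/def2-SVP in the gas phase. With the low modes after Grimme, the figure is an 11.5 kcal/mol barrier in free energy (low modes after Grimme, 1 atm) above the reactant at its lowest located minimum at ωB97M-V/def2-TZVP//B3LYP-D3(BJ)/def2-SVP in the gas phase. The standard state says at which concentration or pressure each species is taken when its free energy is quoted; for dissolved species that is a fixed molar concentration, for gases a fixed pressure. On the molar scale, the harmonic treatment has a 12.5 kcal/mol barrier in free energy (harmonic, 1 M) above the reactant at its lowest located minimum at ωB97M-V/def2-TZVP//B3LYP-D3(BJ)/def2-SVP in the gas phase. The Grimme treatment there has an 11.5 kcal/mol barrier in free energy (low modes after Grimme, 1 M) above the reactant at its lowest located minimum at ωB97M-V/def2-TZVP//B3LYP-D3(BJ)/def2-SVP in the gas phase.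

What do other levels give? On the geometries optimised at B3LYP-D3(BJ)/def2-SVP, the saddle point's and those of the minima on both sides, the barrier in electronic energy above the reactant at its lowest located minimum in the gas phase comes to 8.5 kcal/mol at B3LYP-D3(BJ)/def2-SVP, 10.6 kcal/mol at M06-2X/6-311+G(d,p), 6.9 kcal/mol at PBE0-D3(BJ)/def2-SVP and 10.4 kcal/mol at ωB97M-V/def2-TZVP. Going from B3LYP-D3(BJ)/def2-SVP to M06-2X/6-311+G(d,p)//B3LYP-D3(BJ)/def2-SVP, in electronic energy in the gas phase, raises the barrier, counted from the reactant at its lowest located minimum, by 2.1 kcal/mol. Going from B3LYP-D3(BJ)/def2-SVP to PBE0-D3(BJ)/def2-SVP//B3LYP-D3(BJ)/def2-SVP, in electronic energy in the gas phase, lowers the barrier, counted from the reactant at its lowest located minimum, by 1.5 kcal/mol.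

Where does the step lead? The path ends with a reaction energy of -3.7 kcal/mol in electronic energy between the minima at the two ends of the path at ωB97M-V/def2-TZVP//B3LYP-D3(BJ)/def2-SVP in the gas phase. The calculation also has a reaction energy of -4.4 kcal/mol in electronic energy between the minima at the two ends of the path at B3LYP-D3(BJ)/def2-SVP in the gas phase. A third figure is a reaction energy of -4.7 kcal/mol in electronic energy between the separate, relaxed molecules of the two sides at ωB97M-V/def2-TZVP//B3LYP-D3(BJ)/def2-SVP in the gas phase. On that last quantity, the blind forecast of -14.0 kcal/mol for the reaction energy in electronic energy between the separate, relaxed molecules of the two sides at ωB97M-V/def2-TZVP//B3LYP-D3(BJ)/def2-SVP in the gas phase came out 9.3 kcal/mol too low.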